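What can be read off the drawing before any number is asked for? The reactant `C/[C:4](N)=[C:2](/O)[C:5](=[O:9])[OH:6]` has a carbon-carbon double bond between C4 and C2. C4 carries a methyl group and an amino group. C2 carries a hydroxyl group and the carboxyl carbon C5. C5 holds the carbonyl oxygen O9 and the hydroxyl oxygen O6. In the product `C[C:4](N)([OH:6])[C:2](O)=[C:5]=[O:9]` the hydroxyl group of O6 sits on C4, and C5 keeps only C2 and O9 as neighbours. So C4-O6 forms and C5-O6 breaks. C2-C4 drops to a single bond, and C5-C2 rises to a double bond. The reacting atoms O6, C5, C2 and C4 close a ring of four atoms at the transition state.

What would one make of this without a calculation? The forecaster reasoned that the amino group pushes electron density into the double bond and gives C4 iminium-like character. It reasoned that C4 thereby becomes the target for a lone pair of O6. O6 was expected to lean onto C4 while its bond to C5 stayed largely intact, and C5 was expected to release O6 only afterwards. From this the forecaster concluded that the forming bond would change earlier and that the path would run in two stages through a single transition state. The forecaster judged the product to be the poorer structure, so the transition state should be late. The four-membered arrangement should make the barrier high, in the forecaster's view.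

Each of these claims needs a number, and the numbers need their conventions. On the energies, what follows is electronic energy at B3LYP-D3(BJ)/def2-SVP in the gas phase wherever nothing else is named, with each barrier counted from the minimum at the reactant end of the path. On the bonds, by bond order is meant the Wiberg bond order in the IAO basis, by charge the IAO charge.

Where do O6 and its two carbon partners stand at the reactant end of the stretch? The calculation gives this answer: 1% into the stretch of the path in which the bonds change, the electronic energy at B3LYP-D3(BJ)/def2-SVP in the gas phase stands at 40.3 kcal/mol above the minimum at the reactant end of the path; C4-O6 is 2.44 Å long (bond order 0.02), C5-O6 is 1.40 Å long (0.96).

How high is the top? The calculation gives a barrier of 63.4 kcal/mol in electronic energy above the minimum at the reactant end of the path at B3LYP-D3(BJ)/def2-SVP in the gas phase. Beside it stands a barrier of 62.0 kcal/mol in electronic energy above the minimum at the reactant end of the path at ωB97M-V/def2-TZVP//B3LYP-D3(BJ)/def2-SVP in the gas phase. On the height, the blind forecast of 43.0 kcal/mol for the barrier in electronic energy above the minimum at the reactant end of the path at B3LYP-D3(BJ)/def2-SVP in the gas phase came out 20.4 kcal/mol too low.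

Where on the path is that top? By the calculation, the transition state comes at 50% of the stretch of the path in which the bonds change. On its position, the blind forecast that the transition state would be late does not hold: judged by how far the bond changes have come, the transition state is central.

What remains is the sequence of the two bonds to O6. For the new bond the calculation finds that C4-O6 reaches half of its change at 54% of the stretch of the path in which the bonds change. For the old one it finds that C5-O6 reaches half of its change at 50% of that stretch. On the sequence, the blind forecast that C4-O6 would change before C5-O6 along the path stays open: the calculation does not settle it. On the shape of the path, the forecast that the path would run in two stages does not hold: the path runs in one stage.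

Where has O6 arrived at the product end, and what energy goes with that place? According to the calculation, 100% into the stretch of the path in which the bonds change, the electronic energy at B3LYP-D3(BJ)/def2-SVP in the gas phase stands at 47.0 kcal/mol above the minimum at the reactant end of the path; C4-O6 is 1.45 Å long (bond order 0.88), C5-O6 is 2.43 Å long (0.05).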